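The cyclohexane ring keeps its methoxy, hydroxyl and benzyloxy groups across this step, and the metal keeps both of its ligands. The step reads `CO[C@@H]1C[C@H]([OH:5])C[C:4](=[O:6])[C@H]1OCc1ccccc1.[RuH:7]<-1<-2<-3<-4<-5<-6(<-[c]7([cH]5[c]4([cH]3[c]1(C)[cH]27)C)C)[N](S(=O)(C)=[O:2])CC[NH2:1]6>>CO[C@@H]1C[C@H]([OH:5])C[C@@H:4]([OH:6])[C@H]1OCc1ccccc1.[Ru:7]<-1<-2<-3<-4<-56(<-[c]7([cH]1[c]5(C)[cH]2[c]3(C)[cH]74)C)[N](S(=O)(=[O:2])C)CC[NH:1]6`. The change drawn is a transfer of two hydrogens, one from ruthenium and one from nitrogen, to a carbonyl group. At the start Ru7 holds mesitylene and a mesylated ethylenediamine. Ru7 also carries H7, N1 is the amine arm that carries H1, and the other nitrogen bears the mesyl group, whose O2 is a sulfonyl oxygen. The carbonyl C4-O6 sits on the cyclohexane ring beside the carbon with the benzyloxy group, and H5 is the hydrogen of the ring hydroxyl. A neural network potential named OrbMol v2 produced the energies and coordinates. In the drawing C4-H7 and O6-H1 form while Ru7-H7 and N1-H1 break. This is one step of the cycle, from a complex taken as already formed. At the start and at the end the two drawn molecules lie together as one complex.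

The forecaster was given the structures, the type of step, the method and a remark on the start, and no number. The forecaster took H7 as the hydridic partner and H1 on the neutral amine arm as the acidic partner, and it reasoned that they would reach the carbonyl through one ring, with the hydride moving ahead of the proton in a concerted but uneven step. It judged that the mesyl group pulled electron density from the metal and made H7 less hydridic, yet also stabilised the amido metal fragment of the product, while electron-rich mesitylene offset part of that pull. It considered the ketone a fairly unhindered cyclohexanone whose C4 was made more electrophilic by the inductive pull of the neighbouring benzyloxy group. Taking the start for a minimum, probably an encounter complex held by a hydrogen bond between O6 and H1, it expected a modest barrier. It reasoned that trading the metal-hydride, nitrogen-hydrogen and carbonyl pi bonds for carbon-hydrogen and oxygen-hydrogen bonds was nearly thermoneutral, and it committed to a small exothermicity, helped by the activated ketone and by the product alcohol staying attached through a hydrogen bond to the amido fragment. With near-zero driving force and the hydride leading, it placed the saddle point roughly central but somewhat early in carbon-hydrogen formation, with the metal-hydride bond stretched only a little.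

OrbMol v2 imitates ωB97M-V/def2-TZVPD, and a small network trained at this level on like steps corrected its electronic energies. The electronic energies hold no zero-point energy, and a hydrogen moves in this step. Gas-phase electronic energy is meant, counted from the starting form. The step passes over a saddle point 25.5 kcal/mol above the start. The start is one located arrangement of the partners, in one conformer, which need not be the lowest. For the barrier the forecast was 9.0 kcal/mol, 16.5 kcal/mol too low. Counted from the start, the final form is 7.1 kcal/mol higher. The guess for end minus start, -1.5 kcal/mol, lay 8.6 kcal/mol too low. The final form faces a barrier of 18.4 kcal/mol for the way back.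

Along the path of the hydride, C4-H7 is 1.27 Å at the saddle. The guess for C4-H7 at the saddle point, 1.55 Å, lay 0.28 Å too long. Ru7-H7 stands at 1.96 Å at the saddle. For Ru7-H7 at the transition state the guess stood at 1.71 Å, 0.25 Å too short. Along the path of the proton, O6-H1 is 1.44 Å at the saddle point, and N1-H1 is 1.12 Å at the saddle. The hydride still bridges metal and carbon at the saddle point, nearer to carbon, while the proton is on the move. For the carbonyl, O6-C4 reads 1.32 Å at the transition state. On the metal, Ru7-N1 is 2.10 Å at the transition state. For the hydride, the angle Ru7-H7-C4 is 135° at the transition state, and for the proton, the angle N1-H1-O6 measures 160° at the saddle. Away from the reacting atoms, the contact H5···O2 moves from 1.9 Å through 2.0 Å at the saddle to 1.9 Å. No bond lengths are given for the start and the end, as too few were checked. A stop on the way, at an ion pair in which only the hydride has moved, is not ruled out by this method, and it would mean a second saddle point.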